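`C[C:1]#[N+:8][O-:2].C[C:9](c1ncco1)=[O:5]`

A methyl group sits on C1 of the nitrile oxide `C[C:1]#[N+:8][O-:2]`, where C1 is triple-bonded to N8, the atom with the formal plus charge, and O2 on N8 has the formal minus charge. The ketone `C[C:9](c1ncco1)=[O:5]` has its carbonyl carbon C9 flanked by a methyl group and an oxazole ring, attached through the ring carbon that lies between the ring oxygen and the ring nitrogen. The drawn product is `C[C:1]1=[N:8][O:2][C@@:9](C)(c2ncco2)[O:5]1`. The step drawn here, read from left to right, is a 1,3-dipolar cycloaddition of a nitrile oxide to a carbonyl group. Two bonds form: C1-O5 joins the nitrile oxide carbon to the carbonyl oxygen, and O2-C9 joins the nitrile oxide oxygen to the carbonyl carbon. The C1-N8 triple bond becomes a double bond, and O5-C9 drops to a single bond. The two new bonds close a five-membered ring, and both formal charges are gone. C9 now bears two ring oxygens, its methyl group and the oxazole ring, and is a stereocentre, drawn with one configuration. C1 now bears O5 beside its methyl group and the double bond to N8. Barriers from the separated molecules, in electronic energy, in the gas phase, on geometries optimised at B3LYP-D3(BJ)/def2-SVP. The barrier of this step: 8.8 kcal/mol at B3LYP-D3(BJ)/def2-SVP; 11.6 kcal/mol at B3LYP-D3(BJ)/def2-TZVP; the move, +2.8 kcal/mol. For that change the class's median is +2.7 kcal/mol over 69 steps computed alike; eight of ten lie between +1.6 kcal/mol and +3.6 kcal/mol; this step lies inside that span. For a next step of this class computed alike, add the class's median to its barrier at B3LYP-D3(BJ)/def2-SVP and allow 1.1 kcal/mol either way for the barrier at B3LYP-D3(BJ)/def2-TZVP: of the steps counted, eight of ten or more bear that out. If nothing is added, this step's barrier at B3LYP-D3(BJ)/def2-SVP is 2.8 kcal/mol off the one at B3LYP-D3(BJ)/def2-TZVP; the class's median added gives a sum of 11.5 kcal/mol, 0.1 kcal/mol away: within the allowance. The 69 steps counted include this step.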